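"What happens to the barrier of this ring closure when I change the group on the diene?"

Let us start with the drawing, and take the acetoxy member as our example: `CC(=O)O[C:8]([CH:4]=[CH2:9])=[CH2:1].N#C[C:7]#[C:2]C#N>>CC(=O)O[C:8]1=[CH:4][CH2:9][C:7](C#N)=[C:2](C#N)[CH2:1]1`. Look at the reacting atoms and what each one carries. C1 and C9 are the methylene ends of the diene. C4 carries one hydrogen, and C8 carries the group that varies. That group therefore sits on an inner carbon of the diene, one bond from C1 and two bonds from C9. On the other side, C7 and C2 are joined by the triple bond, and each of them bears a cyano group. The other reactant, `N#CC#CC#N`, is the same molecule in all five members.

Now read the change across the arrow. C9-C7 forms and C1-C2 forms, two new bonds in every member, and the reacting atoms make a ring of six atoms at the transition state. C4-C8 rises to a double bond, while C9-C4 and C8-C1 drop to a single bond. C7-C2 is drawn as a triple bond on the left and as a double bond on the right.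

What differs is the atom that ties the group to C8. In the acetoxy diene, `[CH2:9]=[CH:4][C:8](=[CH2:1])OC(C)=O`, it is an oxygen that carries an acyl group. Two members attach through carbon: the cyclopropyl diene, `[CH2:9]=[CH:4][C:8](=[CH2:1])C1CC1`, through a carbon of a three-membered ring, and the propyl diene, `[CH2:9]=[CH:4][C:8](=[CH2:1])CCC`, through the end of an open chain. The bromo diene, `[CH2:9]=[CH:4][C:8](=[CH2:1])Br`, has a bromine on C8. The methylsulfonyl diene, `C=CC(=C)S(C)(=O)=O`, has a sulfur there that bears two oxygens and a methyl group.

Before any number, consider what someone working from these structures alone would say. The forecaster reasoned that the two cyano groups would make the alkyne very electron-poor. It reasoned that the barrier would depend on how well the diene could feed electron density into the new bonds. The forecaster expected that the cyclopropyl group would donate strongly through its bent ring bonds and would give the lowest barrier. The acetoxy group should come second as a net donor through its oxygen lone pair. The forecaster thought that the propyl group would be only a weak donor and would come third. The forecaster judged that withdrawal by bromine would roughly cancel its lone-pair donation and would leave it just above propyl. The methylsulfonyl group was expected to pull density out of the diene and to give the highest barrier.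

One word on the numbers that come next: the setting, unless another is named: electronic energy, ωB97M-V/def2-TZVP//B3LYP-D3(BJ)/def2-SVP, the gas phase, with a barrier measured from the separated molecules.

Now the barriers of the five members: the blind forecast that the barriers would rise in the order the cyclopropyl member, the acetoxy member, the propyl member, the bromo member and the methylsulfonyl member does not hold: in rising order of the barrier in electronic energy above the separated molecules at ωB97M-V/def2-TZVP//B3LYP-D3(BJ)/def2-SVP in the gas phase: the propyl member, 13.5 kcal/mol, and the cyclopropyl member, 13.9 kcal/mol, and the acetoxy member, 14.3 kcal/mol, about the same; the methylsulfonyl member, 15.7 kcal/mol; the bromo member, 16.9 kcal/mol. The spread comes to a range of 3.4 kcal/mol between the lowest and the highest value of the barrier in electronic energy above the separated molecules at ωB97M-V/def2-TZVP//B3LYP-D3(BJ)/def2-SVP in the gas phase in the series.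

Which other quantity changes from member to member along with the barrier? Begin with the reaction energy. In rising order of the reaction energy in electronic energy between the separate, relaxed molecules of the two sides at ωB97M-V/def2-TZVP//B3LYP-D3(BJ)/def2-SVP in the gas phase: the propyl member, -73.0 kcal/mol, and the acetoxy member, -72.6 kcal/mol, and the cyclopropyl member, -72.6 kcal/mol, and the methylsulfonyl member, -72.3 kcal/mol, about the same; the bromo member, -70.9 kcal/mol.

A length at the transition state is the next quantity to ask about. In rising order of the length of C9-C7 at the transition state: the acetoxy member, 2.34 Å, and the methylsulfonyl member, 2.34 Å, about the same; the bromo member, 2.39 Å, and the propyl member, 2.39 Å, about the same; the cyclopropyl member, 2.46 Å.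

Does the C9-C7 distance at the transition state go along with the barrier?

Among the five members, in three of the five pairs that differ in both, the lower barrier in electronic energy above the separated molecules at ωB97M-V/def2-TZVP//B3LYP-D3(BJ)/def2-SVP in the gas phase goes with the longer C9-C7 distance at the transition state, in the other two with the shorter: the two do not go one way together; in two further pairs the barrier differs though that distance does not.

For C1-C2 the optimised structures have a C1-C2 distance of 2.27 Å at the transition state of the acetoxy member, a C1-C2 distance of 2.22 Å at the transition state of the cyclopropyl member and a C1-C2 distance of 2.25 Å at the transition state of the bromo member. The remaining two members have a C1-C2 distance of 2.28 Å at the transition state of the propyl member and a C1-C2 distance of 2.30 Å at the transition state of the methylsulfonyl member.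

Here is a note on terms for what comes next. By bond order is meant the Wiberg bond order in the IAO basis, by charge the IAO charge, at B3LYP-D3(BJ)/def2-SVP. With that meaning in hand, look at where the saddle point lies on the path: the transition state is early in all five members.

Two members deserve a closer look. C9-C7 has made 25% of its change in bond order at the transition state of the acetoxy member, and C1-C2 has made 29% of its change in bond order. At the transition state of the acetoxy member, C1-C2 and C9-C7 are about equally far along. Now compare the sulfur-bearing diene. C9-C7 has made 26% of its change in bond order at the transition state of the methylsulfonyl member, and C1-C2 has made 27% of its change in bond order. C1-C2 and C9-C7 are about equally far along at the transition state of the methylsulfonyl member.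

One more quantity remains, the charge on the methylene end C1. In rising order of the charge on C1 at the transition state: the acetoxy member, -0.27 e, and the cyclopropyl member, -0.26 e, and the bromo member, -0.25 e, and the propyl member, -0.25 e, about the same; the methylsulfonyl member, -0.22 e.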